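`C1CC1[N+:9](=[CH2:7])[O-:2].FC(F)[C:3]1=[CH:4]CCC1`

The two reactions differ in one atom: the group on C3 of the ring alkene is difluoromethyl in one member and trifluoromethyl in the other, and a hydrogen of the former stands as a fluorine in the latter. The difluoromethyl member is drawn as `C1CC1[N+:9](=[CH2:7])[O-:2].FC(F)[C:3]1=[CH:4]CCC1>>FC(F)[C@@:3]12CCC[C@@H:4]1[O:2][N:9](C1CC1)[CH2:7]2`. The trifluoromethyl member brings the same partner `C=[N+]([O-])C1CC1` to `FC(F)(F)C1=CCCC1`.

The drawing places the change exactly. C7-C3 forms at the carbon that carries the varied group, and O2-C4 forms at the neighbouring ring carbon. C3-C4 drops to a single bond, and C7-N9 drops to a single bond as well. The varied group thus stands directly on an atom that gains a bond, and next to the atom that gains the other one.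

Two questions are open. What does the exchange do to the barrier? And at the transition state, does it show at C7-C3, at O2-C4, or at both?

The setting, unless another is named: electronic energy, ωB97M-V/def2-TZVP//B3LYP-D3(BJ)/def2-SVP, the gas phase, with a barrier measured from the separated molecules. With one fluorine exchanged for hydrogen in the group on C3, going from the trifluoromethyl member to the difluoromethyl member raises the barrier in electronic energy above the separated molecules at ωB97M-V/def2-TZVP//B3LYP-D3(BJ)/def2-SVP in the gas phase by 1.4 kcal/mol, from 12.8 kcal/mol to 14.2 kcal/mol.

Now the transition states, where the reacting atoms form a ring of five atoms in both members. The bond orders are of Wiberg's kind, in the IAO basis, at B3LYP-D3(BJ)/def2-SVP. The carbon that carries the group directs attention to C7-C3. The optimised structures have lengths of 2.13 Å for C7-C3 and 2.10 Å for O2-C4 at the transition state of the difluoromethyl member, and lengths of 2.15 Å for C7-C3 and 2.06 Å for O2-C4 at the transition state of the trifluoromethyl member. Set side by side, the two members are about the same in the C7-C3 distance, the share of its change in bond order that C7-C3 has made and the share of its change in bond order that O2-C4 has made, all at the transition state.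

The bond at the neighbouring carbon is the next to examine. In the calculation, O2-C4 at the transition state of the trifluoromethyl member, 2.06 Å, is shorter than that bond at the transition state of the difluoromethyl member, 2.10 Å.

Within one member, the two new bonds can also be set against each other: at the transition state of the trifluoromethyl member, C7-C3 and O2-C4 are about equally far along. Along the path as a whole, the transition state is central in both members.

What remains is where the step ends. The difluoromethyl member closes to `FC(F)[C@@]12CCC[C@@H]1ON(C1CC1)C2`, and the trifluoromethyl member closes to `FC(F)(F)[C@@]12CCC[C@@H]1ON(C1CC1)C2`. For these two ends, the reaction energy in electronic energy between the separate, relaxed molecules of the two sides at ωB97M-V/def2-TZVP//B3LYP-D3(BJ)/def2-SVP in the gas phase for the trifluoromethyl member, -39.6 kcal/mol, and that for the difluoromethyl member, -39.1 kcal/mol, are about the same.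

One other pair of barriers remains to be read: the barrier in electronic energy above the separated molecules at B3LYP-D3(BJ)/def2-SVP in the gas phase for the trifluoromethyl member, 7.0 kcal/mol, is lower than that for the difluoromethyl member, 8.2 kcal/mol.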